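`C/[N:2]=[N+:9](\C)[N-:6]C.C[C:8]#[C:1]C`

Two bonds have to be made, N2-C8 and N6-C1, and no bond is drawn as broken outright: in the same step N2-N9 drops to a single bond and the triple bond C8-C1 becomes a double bond. As a labelled scheme, the reaction is `C/[N:2]=[N+:9](\C)[N-:6]C.C[C:8]#[C:1]C>>C[N:2]1[N:9](C)[N:6](C)[C:1](C)=[C:8]1C`. One partner, `C/N=[N+](\C)[N-]C`, labelled `C/[N:2]=[N+:9](\C)[N-:6]C`, is an open chain of three nitrogen atoms. N9 stands in the middle of the chain and carries the formal positive charge. N6 is a chain end and carries the formal negative charge, while N2, the other chain end, carries no formal charge, so the molecule as a whole is neutral. Each of the three nitrogen atoms bears one methyl group. The other partner, `CC#CC`, labelled `C[C:8]#[C:1]C`, is a hydrocarbon chain of four carbon atoms, with C8 and C1 as its two inner atoms. Each of these two bears one methyl group, so the molecule has the same group at both ends. The four atoms that take on new bonds are N2, N6, C8 and C1, and each of them carries a methyl group. N9 takes on no new bond, and its methyl group sits next to both N2 and N6. The product, `CC1=C(C)N(C)N(C)N1C`, labelled `C[N:2]1[N:9](C)[N:6](C)[C:1](C)=[C:8]1C`, is a neutral five-membered ring. Around the ring the atoms run N2, N9, N6, C1, C8 and back to N2, so three adjacent nitrogen atoms face two adjacent carbon atoms. The ring holds one double bond, between its two carbon atoms, and its formal charges are gone. All five methyl groups stay on the atoms that bore them in the partners, so every ring atom carries exactly one methyl group and none carries hydrogen. 36 reactions that we have computed ourselves make up a card of this reaction's class: each, as drawn, a 1,3-dipolar cycloaddition of an azimine to an alkyne, each with a path that joins its two ends; all of them pair an azimine with an internal alkyne or ethyne. Energies are electronic energies at ωB97M-V/def2-TZVP//B3LYP-D3(BJ)/def2-SVP in the gas phase; a barrier counts from the separated molecules. The card's barriers have a median of 13.7 kcal/mol; eight of ten lie between 8.0 kcal/mol and 21.5 kcal/mol. With each member left out in turn, the median of the others misses its barrier by 3.5 kcal/mol on the mean and comes within two kcal/mol for 53% of them. Made without this reaction, the estimate is 13.5 kcal/mol. The calculation gives a barrier of 30.0 kcal/mol. This barrier lies over the upper end of the span in which eight of ten of the card's barriers lie. At 16.5 kcal/mol too low, the estimate's miss is larger than the card's mean error of 3.5 kcal/mol. At the saddle point, for N2-C8 eight of ten of the card's reactions have 2.08 Å to 2.20 Å, the card estimates 2.15 Å, and the calculation gives 2.17 Å; for N6-C1 eight of ten of the card's reactions have 2.12 Å to 2.22 Å, the card estimates 2.19 Å, and the calculation gives 2.17 Å. Judged by how far the bond changes have come, the transition state is early.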